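As drawn, `CC1(C)CC[CH:8]([S@:7](C)=[O:9])[CH2:2]C1>>C[S:7][OH:9].CC1(C)CC[CH:8]=[CH:2]C1` has a methylsulfinyl group on the ring carbon C8 and, directly next to C8, the ring methylene C2, where H2 is one of the two hydrogens. As drawn, from left to right, this step is a sulfoxide syn elimination. The reactant `C[S@:7](=[O:9])[CH:8]1CCC(C)(C)C[CH2:2]1` is a sulfoxide built on a ring of six carbons. Apart from the sulfinyl group, neither C8 nor C2 bears a substituent. The pair of methyl groups stands on the ring carbon opposite C8, two bonds from C2 and three from C8. In the sulfinyl group, S7 is a stereocentre as drawn, and O9 is attached to it by a drawn double bond. The product side holds two separate molecules. One is the sulfenic acid `C[S:7][OH:9]`, in which a single bond joins S7 to O9 and O9 carries the former H2. The other is the cyclohexene `CC1(C)C[CH:2]=[CH:8]CC1`, whose double bond lies between C8 and C2. The new bond on the product side is H2-O9, which links the hydrogen of the ring methylene to the sulfoxide oxygen. H2-C2 breaks, and C8-S7 breaks as well, which leaves the sulfur fragment with no bond to the ring. C2-C8 rises to a double bond. Geometries, harmonic frequencies and energies are all computed at B3LYP-D3(BJ)/def2-SVP in the gas phase; the class is one in which one molecule becomes two; each reaction energy is the difference between the separate, relaxed molecules of the two sides: what the product side has, less what the reactant side has; free energies are for ideal gases at 298.15 K, each species at 1 atm; the entropy term of a correction is minus that temperature times the change of entropy, so a loss of entropy gives it a plus sign. For this step the calculation gives a reaction energy of 11.7 kcal/mol in electronic energy and of -3.7 kcal/mol in free energy: its correction is -15.4 kcal/mol. One molecule ends as two, so vibration has turned into free motion: the entropy term alone comes to -13.0 kcal/mol; the remaining -2.4 kcal/mol of the correction comes from zero-point energy and thermal enthalpy. Over 8,900 computed steps of every class in which one molecule becomes two (up to 27 non-hydrogen atoms), the middle one of the corrections is -15.2 kcal/mol; four in five stay between -17.1 kcal/mol and -13.4 kcal/mol; so the rule by the count of molecules reads, for a step of no known class: its electronic reaction energy less 15.2 kcal/mol, with 1.9 kcal/mol as the margin. The margin is too narrow for some kinds of splitting, though, which take off about 18 kcal/mol. Taken by itself, this class has 127 counted steps with a median correction of -15.7 kcal/mol, and -17.3 kcal/mol to -14.5 kcal/mol holds four in five; this step's own correction lies inside that range. To estimate the reaction energy in free energy of a further step of this class, take 15.7 kcal/mol off its electronic reaction energy and allow a margin of 1.6 kcal/mol, that range's farthest reach from its median, which covers at least four in five of the counted steps; neither margin says how accurate a reaction energy is at this level: each measures the spread of the correction. This step by the count of molecules: -3.5 kcal/mol, against -3.7 kcal/mol from the calculation, a gap of 0.2 kcal/mol, inside the count's margin of 1.9 kcal/mol. Worked with the class's median, 11.7 kcal/mol less 15.7 kcal/mol comes to -4.0 kcal/mol, which lies 0.3 kcal/mol from the computed -3.7 kcal/mol, inside the class's margin of 1.6 kcal/mol; here the rule by the count of molecules comes nearer. Oxidised sulfur needs a larger basis than def2-SVP. For steps of this kind the more reliable ωB97M-V/def2-TZVP puts the electronic reaction energy about 6 kcal/mol higher than B3LYP-D3(BJ)/def2-SVP does, which would make it about +18 kcal/mol for this step. In free energy that makes about +2 kcal/mol, which is uphill, not downhill.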